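In `O=[C:3]1[CH:9]=[C:8](Cl)[C@H:2]1c1cccnc1>>O=[C:3]=[CH:9]/[C:8](Cl)=[CH:2]/c1cccnc1` we have one bond to break and none to make between atoms that start apart. C3-C2 breaks. C3-C9 rises to a double bond, C8-C2 rises to a double bond, and C9-C8 drops to a single bond. The four-membered ring of the reactant opens, so C3 ends up with two double bonds, one to its oxygen and one to C9. The chlorine stays on C8, and the pyridine ring stays on C2.

The step drawn here, read from left to right, is an electrocyclic ring opening of a cyclobutenone to a vinylketene.

Our structures, the saddle point and the minima on both sides of it, are optimised at B3LYP-D3(BJ)/def2-SVP in gas phase. Every other level on this board is a single point on those optimised structures. So we have two questions to put to the step. How high is the barrier at each level, and what is the reaction energy at each?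

Barriers are counted from the reactant at its lowest located minimum; unless something else is named they are given in electronic energy, in the gas phase, at B3LYP-D3(BJ)/def2-SVP.

We begin where the structures were found. The calculation arrives at a barrier of 18.0 kcal/mol in electronic energy above the reactant at its lowest located minimum at B3LYP-D3(BJ)/def2-SVP in the gas phase. For the two sides of the step, this same level has a reaction energy of -6.9 kcal/mol in electronic energy between the separate, relaxed molecules of the two sides at B3LYP-D3(BJ)/def2-SVP in the gas phase.

Now we write up the level that carries the same name with another basis set. Here the saddle point stands at a barrier of 18.5 kcal/mol in electronic energy above the reactant at its lowest located minimum at B3LYP-D3(BJ)/6-31G(d)//B3LYP-D3(BJ)/def2-SVP in the gas phase. The two sides come out at a reaction energy of -4.4 kcal/mol in electronic energy between the separate, relaxed molecules of the two sides at B3LYP-D3(BJ)/6-31G(d)//B3LYP-D3(BJ)/def2-SVP in the gas phase. What does the barrier do against our starting level? Set against B3LYP-D3(BJ)/def2-SVP, B3LYP-D3(BJ)/6-31G(d)//B3LYP-D3(BJ)/def2-SVP moves the barrier, counted from the reactant at its lowest located minimum, by 0.5 kcal/mol, which counts as about the same, both in electronic energy in the gas phase.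

Next comes a new name on the board, with three basis sets to go through one after another. We start with M06-2X/6-31G(d), where the calculation has a barrier of 23.0 kcal/mol in electronic energy above the reactant at its lowest located minimum at M06-2X/6-31G(d)//B3LYP-D3(BJ)/def2-SVP in the gas phase. Beside it we note a reaction energy of -2.0 kcal/mol in electronic energy between the separate, relaxed molecules of the two sides at M06-2X/6-31G(d)//B3LYP-D3(BJ)/def2-SVP in the gas phase. Set against B3LYP-D3(BJ)/def2-SVP, M06-2X/6-31G(d)//B3LYP-D3(BJ)/def2-SVP raises the barrier, counted from the reactant at its lowest located minimum, by 5.0 kcal/mol, both in electronic energy in the gas phase.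

The second basis set under this name brings a barrier of 22.0 kcal/mol in electronic energy above the reactant at its lowest located minimum at M06-2X/6-311+G(d,p)//B3LYP-D3(BJ)/def2-SVP in the gas phase. Its two sides stand at a reaction energy of -3.5 kcal/mol in electronic energy between the separate, relaxed molecules of the two sides at M06-2X/6-311+G(d,p)//B3LYP-D3(BJ)/def2-SVP in the gas phase. Set against B3LYP-D3(BJ)/def2-SVP, M06-2X/6-311+G(d,p)//B3LYP-D3(BJ)/def2-SVP raises the barrier, counted from the reactant at its lowest located minimum, by 4.0 kcal/mol, both in electronic energy in the gas phase.

The third basis set brings a barrier of 21.8 kcal/mol in electronic energy above the reactant at its lowest located minimum at M06-2X/def2-TZVP//B3LYP-D3(BJ)/def2-SVP in the gas phase. For the two sides we write down a reaction energy of -4.8 kcal/mol in electronic energy between the separate, relaxed molecules of the two sides at M06-2X/def2-TZVP//B3LYP-D3(BJ)/def2-SVP in the gas phase. Set against B3LYP-D3(BJ)/def2-SVP, M06-2X/def2-TZVP//B3LYP-D3(BJ)/def2-SVP raises the barrier, counted from the reactant at its lowest located minimum, by 3.8 kcal/mol, both in electronic energy in the gas phase.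

One name remains on our list. The single point there yields a barrier of 23.9 kcal/mol in electronic energy above the reactant at its lowest located minimum at ωB97X-D/6-311+G(d,p)//B3LYP-D3(BJ)/def2-SVP in the gas phase. Its entry for the two sides is a reaction energy of -0.2 kcal/mol in electronic energy between the separate, relaxed molecules of the two sides at ωB97X-D/6-311+G(d,p)//B3LYP-D3(BJ)/def2-SVP in the gas phase. Against our starting level, then, the last line on the board is this: set against B3LYP-D3(BJ)/def2-SVP, ωB97X-D/6-311+G(d,p)//B3LYP-D3(BJ)/def2-SVP raises the barrier, counted from the reactant at its lowest located minimum, by 5.8 kcal/mol, both in electronic energy in the gas phase.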